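`CO[C:2]1=[C:5](OC)[C@@H:7](OC(C)=O)[C:6]1=O`

Which bonds have to be made and broken here? You need to keep your eye on four of them, C6-C7, C6-C2, C5-C7 and C2-C5, in this reaction: `CO[C:2]1=[C:5](OC)[C@@H:7](OC(C)=O)[C:6]1=O>>CO[C:2](/[C:5](OC)=[CH:7]/OC(C)=O)=[C:6]=O`. As drawn, from left to right, this step is an electrocyclic ring opening of a cyclobutenone to a vinylketene.

Start on the left and walk round the ring with me. The reactant is built on a four-membered ring of C2, C5, C7 and C6. What sits on each of those atoms? C2 and C5 are joined by the double bond of the ring, and each of them carries a methoxy group. C6 is the carbonyl carbon, with its oxygen doubly bound and no further substituent. C7 is the saturated ring carbon: it bears a hydrogen and an acetoxy group, and it is the stereocentre of the molecule as drawn. C7 lies between C5 and C6, and C6 closes the ring back to C2.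

Now, what has to happen to those four bonds? C6-C7 breaks, and that is the one bond lost outright. Nothing is joined that was apart on the left. C2-C5 drops to a single bond, C6-C2 rises to a double bond, and C5-C7 rises to a double bond.

What do you have on the right, then? An open chain, with the ring gone. C6 now stands at the end of that chain with two double bonds, one to its oxygen and one to C2. C7 is now an alkene carbon holding its hydrogen and its acetoxy group, and the methoxy groups stay on C2 and C5.

Gas phase, electronic energies, barriers from the minimum at the reactant end of the path; the geometries come from B3LYP-D3(BJ)/def2-SVP. -1.1 kcal/mol: by so much this step's barrier moves from B3LYP/def2-SVP, 25.4 kcal/mol, to B3LYP-D3(BJ)/def2-SVP, 24.3 kcal/mol. Among the 91 steps of its class computed alike the median move is -0.6 kcal/mol; between -1.0 kcal/mol and -0.3 kcal/mol lie eight of ten: this step lies under the lower end of that span. What to allow for on a next step of this class computed alike: 0.4 kcal/mol around the barrier at B3LYP/def2-SVP with the class's median added, as in eight of ten or more of these steps. For this step the sum did not come within the allowance: 24.8 kcal/mol, 0.5 kcal/mol from its barrier at B3LYP-D3(BJ)/def2-SVP.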